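In `c1ccc(-[c:7]2nc[cH:5][n:8][n:2]2)cc1.C1CC1[C:1]#[CH:9]>>c1ccc(-[c:7]2nc[cH:5][c:1](C3CC3)[cH:9]2)cc1.[N:8]#[N:2]`, the bonds that have to be made are C7-C9 and C5-C1, and the bonds that have to be broken are C7-N2 and N8-C5. The step drawn here, read from left to right, is a Diels-Alder reaction of a triazine or pyridazine with an alkyne in which dinitrogen leaves in the same kinetic step. From the saddle point the path followed at this level leads down to the aromatic ring and dinitrogen and passes the bicyclic adduct's geometry without stopping at a minimum.

The triazine `c1ccc(-[c:7]2nc[cH:5][n:8][n:2]2)cc1` is a six-membered ring of three carbons and three nitrogens. Within that ring N2 and N8 are neighbours and carry no substituent. C7 stands next to N2, and C5 stands next to N8, which places C7 and C5 opposite each other across the ring. C7 carries a phenyl group and is also bonded to the ring nitrogen that has no label, while C5 carries a hydrogen. The alkyne `[CH:9]#[C:1]C1CC1` is terminal: C1 carries a cyclopropyl group and C9 carries a hydrogen. Its carbons are therefore not interchangeable, and the drawing assigns them: the hydrogen-bearing C9 goes to the phenyl-bearing C7, and the cyclopropyl-bearing C1 goes to C5. The new ring in `c1ccc(-[c:7]2[cH:9][c:1](C3CC3)[cH:5]cn2)cc1` is a pyridine, in which C9 and C1 occupy the ring positions of N2 and N8. There C7 bears the phenyl group, C9 bears its hydrogen, C1 bears the cyclopropyl group and C5 bears its hydrogen. N2 and N8 depart as `[N:8]#[N:2]`, with N2-N8 drawn as a triple bond.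

Counted from the separated molecules: electronic energies, gas phase, geometries from B3LYP-D3(BJ)/def2-SVP throughout. From B3LYP-D3(BJ)/def2-SVP to ωB97M-V/def2-TZVP this step's barrier goes from 20.9 kcal/mol to 23.3 kcal/mol: by +2.4 kcal/mol. In its class 296 steps are computed alike, median move +4.1 kcal/mol; eight of ten moves range from +3.0 kcal/mol to +6.4 kcal/mol: this step lies under the lower end of that span. For a next step of this class computed alike, add the class's median to its barrier at B3LYP-D3(BJ)/def2-SVP and allow 2.3 kcal/mol either way for the barrier at ωB97M-V/def2-TZVP: of the steps counted, eight of ten or more bear that out. 2.4 kcal/mol is this step's miss with nothing added, 1.7 kcal/mol its miss with the median added (20.9 kcal/mol gives 25.0 kcal/mol, against 23.3 kcal/mol at ωB97M-V/def2-TZVP); the second is within the allowance; the allowance is the greater distance from the median to an end of the span, so a step past the end nearer the median may still lie within it. The 296 steps counted include this step.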